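`COc1cccc([C:4](=[S:6])[O:3][c:9]2ccccc2)c1`

Student: At the saddle point of this step, how far has C9 moved from O3 towards S6?

Tutor: Let us begin with the drawing and build the answer from there. The reaction is `COc1cccc([C:4](=[S:6])[O:3][c:9]2ccccc2)c1>>COc1cccc([C:4]([S:6][c:9]2ccccc2)=[O:3])c1`. As drawn, from left to right, this step is a 1,3 shift of an aryl group from oxygen to sulfur in O-aryl thiono compounds.

Read the left side atom by atom. C9 belongs to a benzene ring with no other group on it, and it is bonded to O3. O3 is bonded to C4, and C4 carries S6 through a double bond. C4 also bears another benzene ring, with a methoxy group at its meta position. On the right side, C9 is bonded to S6, and C4 carries O3 through a double bond. So C9-S6 forms and C9-O3 breaks. O3-C4 rises to a double bond and C4-S6 drops to a single bond, all in the same step.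

This leaves some open questions. How long are the two bonds at C9 at the saddle point? How far has each one come? And what happens to the charges on O3 and S6?

Start with the geometry. The calculation locates a saddle point with a single imaginary frequency of 574i cm-1, and the optimised structure has lengths of 2.28 Å for C9-S6 and 1.87 Å for C9-O3 at the transition state. The reactant end of the path has a C9-O3 distance of 1.39 Å at the reactant end of the path, and the product end has a C9-S6 distance of 1.78 Å at the product end of the path.

To put a scale on the bonds, note that bond orders are Wiberg bond orders in the IAO basis and charges are IAO charges, at B3LYP-D3(BJ)/def2-SVP. The saddle point has a bond order of 0.54 for C9-S6 at the transition state and a bond order of 0.43 for C9-O3. C9-S6 stands at 52% of its change in bond order, and C9-O3 stands at 55% of its change in bond order. At the transition state, C9-O3 and C9-S6 are about equally far along, with a synchronicity of 0.98 at the transition state. The saddle point is central. Around C4, the same structure has a bond order of 1.45 for O3-C4 at the transition state and a bond order of 1.34 for C4-S6.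

Now the charges, atom by atom. The path starts with S6 with a charge of -0.16 e at the reactant end of the path, and the saddle point has S6 with a charge of -0.05 e at the transition state. For the other end of the migration, the path starts with O3 with a charge of -0.28 e at the reactant end of the path, and the saddle point has O3 with a charge of -0.36 e at the transition state.

How many stages does the path have, and how high is the climb? The path runs in one stage. For the energies, here the level is ωB97M-V/def2-TZVP//B3LYP-D3(BJ)/def2-SVP in the gas phase, energies are told in free energy (low modes after Grimme, 1 atm) and a barrier is measured from the minimum at the reactant end of the path, save where something else is named. The calculation gives a barrier that comes to 42.2 kcal/mol in free energy (low modes after Grimme, 1 atm) above the minimum at the reactant end of the path at ωB97M-V/def2-TZVP//B3LYP-D3(BJ)/def2-SVP in the gas phase.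

And where does the step end? The path closes with a reaction energy of -11.2 kcal/mol in free energy (low modes after Grimme, 1 atm) between the minima at the two ends of the path at ωB97M-V/def2-TZVP//B3LYP-D3(BJ)/def2-SVP in the gas phase.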